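In `c1ccc([S@@:5]([CH2:6][CH:7]=[CH2:8])=[O:1])cc1>>c1ccc([S:5][O:1][CH2:8][CH:7]=[CH2:6])cc1`, the sulfur S5 carries three groups as drawn: a phenyl ring, the oxygen O1 through a double bond, and the methylene carbon C6 of an unsubstituted allyl chain. C6 is joined to C7, a carbon with one hydrogen, and C7 is doubly bonded to the terminal methylene carbon C8. The reactant is allyl phenyl sulfoxide, a neutral molecule with S5 drawn as a stereocentre. Its atoms O1, S5, C6, C7 and C8 make up a chain of five atoms, with O1 and C8 at the ends. These five are the reacting atoms, and at the transition state they form a ring. The new bond C8-O1 forms between the two ends of the chain, and C6-S5 breaks. S5-O1 drops to a single bond, C8-C7 drops to a single bond, and C7-C6 rises to a double bond. The product is allyl benzenesulfenate, a sulfenate ester: its oxygen O1 now bears a carbon, its sulfur S5 bears the phenyl ring and O1 alone, and C6 is now the terminal methylene carbon.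

For this reaction's class there is a card (a summary in numbers, counted over reactions of one class), made from 32 reactions that we computed ourselves; as drawn, each is a [2,3]-sigmatropic rearrangement of an allylic sulfoxide or selenoxide (the Mislow-Evans type); they all start from allyl methyl sulfoxide, an allyl methyl sulfoxide with a group on the middle carbon, an (E) group on the far end carbon or two methyl groups on the far end carbon of the allyl part, or a sulfoxide with an unsubstituted allyl group and a carbon group other than methyl on sulfur; each holds 6 to 11 non-hydrogen atoms in all. The setting: electronic energy, ωB97M-V/def2-TZVP//B3LYP-D3(BJ)/def2-SVP, the gas phase; a barrier is measured from the minimum at the reactant end of the path. Half of the card's barriers lie under 25.6 kcal/mol, half over it; the middle eight tenths reach from 23.8 kcal/mol to 28.6 kcal/mol. For a member left out, the estimate by the others' median lies 1.6 kcal/mol from its calculated barrier on the mean; it comes within two kcal/mol for 75% of the members. For this reaction the estimate, the median of the other members, is 25.6 kcal/mol. This reaction's barrier from the calculation itself is 24.0 kcal/mol. That lies inside the span of the card's middle eight tenths. At 1.6 kcal/mol too high, the estimate's miss is about as large as the card's mean error of 1.6 kcal/mol. At the saddle point, in eight of ten of the card's reactions C8-O1 measures between 2.02 Å and 2.12 Å; the card's estimate is 2.07 Å, the calculated length 2.10 Å; in eight of ten of the card's reactions C6-S5 measures between 2.42 Å and 2.54 Å; the card's estimate is 2.48 Å, the calculated length 2.49 Å.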